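A: On seeing `C/C=C\N[N@H+:5]1[C-:4]=[CH:7]1`, the forecaster thought of a ring of three atoms with separated formal charges: a positive N5 bonded to a carbanionic C4 and to C7.

B: And the product is `C/C=C\N[NH:5][C:4]#[CH:7]`. What has to happen, as drawn?

A: N5-C7 breaks, and C4-C7 rises to a triple bond. N5 ends as a neutral nitrogen of the open chain, still attached to C4.

B: How did the forecaster get from there to a barrier?

A: The forecaster reasoned that opening the small ring and quenching the charge separation would push the same way. It reasoned that the step should therefore run strongly toward the product and that the climb should be small. The forecaster thought the amino substituent on N5 could steady the starting ring somewhat, so that a barrier would remain.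

B: And the look of the transition state?

A: The forecaster argued that the lone pair on C4 would already sit ready next to the bond that gives way. It expected an early transition state, with the breaking bond stretched only somewhat beyond its length in the ring.

B: Then start with the geometry. How long is that bond at the two points?

A: The calculation gives an N5-C7 distance of 1.44 Å at the reactant end of the path and an N5-C7 distance of 1.98 Å at the transition state. On that length: the forecast of 1.75 Å for N5-C7 came out 0.23 Å too short.

B: Is it a proper saddle point, and are there any stops on the way?

A: The calculation gives a single imaginary frequency of 564i cm-1, and the path runs in one stage.

B: Distances are one thing. What do the bond orders say?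

A: A convention comes in here: by bond order is meant the Wiberg bond order in the IAO basis, by charge the IAO charge, at B3LYP-D3(BJ)/def2-SVP. The calculation then gives an N5-C7 bond order of 0.31 at the transition state and a C4-C7 bond order of 2.32. The remaining ring bond shows an N5-C4 bond order of 0.78.

B: Does charge move between the two atoms that part?

A: For the nitrogen the calculation gives N5 with a charge of -0.08 e at the reactant end of the path and N5 with a charge of -0.24 e at the transition state. For the carbon it gives C7 with a charge of -0.18 e at the reactant end of the path and C7 with a charge of -0.08 e at the transition state.

B: How far along is the breaking bond, counted by bond order?

A: By the calculation, N5-C7 has made 78% of its change in bond order. On the position of the transition state: the blind forecast that the transition state would be early does not hold: this is a late transition state.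

B: Now the energies. Which convention applies?

A: For the energies, unless something else is named, an energy here is an electronic energy at ωB97M-V/def2-TZVP on geometries from B3LYP-D3(BJ)/def2-SVP in the gas phase, and a barrier is counted from the minimum at the reactant end of the path. Between the two minima the calculation gives a reaction energy of -40.5 kcal/mol in electronic energy between the minima at the two ends of the path at ωB97M-V/def2-TZVP//B3LYP-D3(BJ)/def2-SVP in the gas phase.

B: And how high is the climb out of the ring?

A: The calculation gives a 26.4 kcal/mol barrier in electronic energy above the minimum at the reactant end of the path at ωB97M-V/def2-TZVP//B3LYP-D3(BJ)/def2-SVP in the gas phase. On the barrier: the blind forecast of 6.0 kcal/mol for the barrier in electronic energy above the minimum at the reactant end of the path at ωB97M-V/def2-TZVP//B3LYP-D3(BJ)/def2-SVP in the gas phase came out 20.4 kcal/mol too low.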